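As drawn, the dipole `N#C[C:7]#[N+:3][O-:1]` carries a cyano group on C7, which is triply bonded to N3; N3 bears the formal positive charge and O1 the negative one. The alkene `C/[CH:6]=[CH:8]\C#N` has a methyl group on C6 and a cyano group on C8, placed cis across the double bond. In the product `C[C@@H:6]1[C:7](C#N)=[N:3][O:1][C@@H:8]1C#N` the new bonds C7-C6 and O1-C8 close a ring of five atoms. C7-N3 drops to a double bond, C6-C8 drops to a single bond, and the methyl and cyano groups stay on the saturated ring carbons C6 and C8.

The forecaster reasoned that the cyano group on the dipole pulls electron density out of it. It reasoned that the alkene is made electron-poor by its own cyano group, so that the two partners should be mismatched in polarity. The methyl group on the side where the dipole's carbon approaches was expected to add to the barrier. For the reaction energy the forecaster argued that two pi bonds are exchanged for two sigma bonds, which should release a great deal of energy.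

A convention comes before any energy: unless something else is named, an energy here is an electronic energy at ωB97M-V/def2-TZVP on geometries from B3LYP-D3(BJ)/def2-SVP in the gas phase, and a barrier is counted from the separated molecules. For this saddle point the calculation finds a barrier of 15.7 kcal/mol in electronic energy above the separated molecules at ωB97M-V/def2-TZVP//B3LYP-D3(BJ)/def2-SVP in the gas phase. The blind forecast of 15.0 kcal/mol for the barrier in electronic energy above the separated molecules at ωB97M-V/def2-TZVP//B3LYP-D3(BJ)/def2-SVP in the gas phase was 0.7 kcal/mol too low, which counts as a hit. Between the two sides of the equation stands a reaction energy in electronic energy between the separate, relaxed molecules of the two sides at ωB97M-V/def2-TZVP//B3LYP-D3(BJ)/def2-SVP in the gas phase that comes to -43.4 kcal/mol. On that quantity, the blind forecast of -45.0 kcal/mol for the reaction energy in electronic energy between the separate, relaxed molecules of the two sides at ωB97M-V/def2-TZVP//B3LYP-D3(BJ)/def2-SVP in the gas phase was 1.6 kcal/mol too low, which counts as a hit.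

The same saddle point can be quoted from another starting point. The two partners form a complex, and from it the climb comes out as a barrier of 20.4 kcal/mol in electronic energy above the complex of the two partners at ωB97M-V/def2-TZVP//B3LYP-D3(BJ)/def2-SVP in the gas phase.

Next the level of theory is varied while the geometries are kept: on the geometries optimised at B3LYP-D3(BJ)/def2-SVP, the saddle point's and those of the minima on both sides, the barrier in electronic energy above the separated molecules in the gas phase comes to 11.8 kcal/mol at B3LYP-D3(BJ)/def2-SVP, 16.7 kcal/mol at M06-2X/6-311+G(d,p), 15.0 kcal/mol at M06-2X/6-31G(d), 13.4 kcal/mol at PBE0-D3(BJ)/def2-TZVP and 15.7 kcal/mol at ωB97M-V/def2-TZVP. Against the geometry's own level, in electronic energy in the gas phase, the change from B3LYP-D3(BJ)/def2-SVP to M06-2X/6-311+G(d,p)//B3LYP-D3(BJ)/def2-SVP raises the barrier, counted from the separated molecules, by 4.9 kcal/mol. With the other basis set of that functional, in electronic energy in the gas phase, the change from B3LYP-D3(BJ)/def2-SVP to M06-2X/6-31G(d)//B3LYP-D3(BJ)/def2-SVP raises the barrier, counted from the separated molecules, by 3.1 kcal/mol. For the remaining functional, in electronic energy in the gas phase, the change from B3LYP-D3(BJ)/def2-SVP to PBE0-D3(BJ)/def2-TZVP//B3LYP-D3(BJ)/def2-SVP raises the barrier, counted from the separated molecules, by 1.6 kcal/mol.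

The medium comes at the end. For acetonitrile, going from the gas phase to the SMD (solvation model based on density) continuum model of acetonitrile at B3LYP-D3(BJ)/def2-SVP, in electronic energy, moves the barrier, counted from the separated molecules, by 0.6 kcal/mol, which counts as about the same. For toluene, going from the gas phase to the SMD (solvation model based on density) continuum model of toluene at B3LYP-D3(BJ)/def2-SVP, in electronic energy, raises the barrier, counted from the separated molecules, by 1.5 kcal/mol.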